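Notes to self on the vinyl shift in `C=[N:5]/C(O)=[C:9](/O)[CH:1]=C`. Start with what sits where. C1 is the inner carbon of a vinyl group and is bonded to C9. C9 carries a hydroxyl group and is doubly bonded to a carbon that has a hydroxyl of its own. That middle carbon is also bonded to N5, and N5 is the nitrogen of an imine with a terminal methylene. So C9 and N5 are both neighbours of the same carbon, and the vinyl group has to move from one neighbour to the other. In the product `C=[CH:1][N:5]([CH2-])C(O)=[C:9]=[OH+]` the bond C1-N5 forms and the bond C9-C1 breaks. As drawn, the methylene on N5 then carries a negative formal charge and the oxygen on C9 a positive one. The reacting atoms plus the middle carbon make a ring of four atoms at the transition state.

What one would expect from the drawings alone: the forecaster reasoned that separated charges in a medium with nothing to stabilise them should be costly. It reasoned that the product should therefore lie well above the reactant, so that the transition state should come late. The forecaster thought a shift of a carbon group across three atoms in a single move would be disfavoured, which should add to the barrier. On sequence, the forecaster argued that the two oxygens could push electron density toward C9 and loosen its bond to the vinyl carbon. It thought the vinyl group would bond to nitrogen only once lifted off, so cleavage should precede bond formation. The path was expected to show a cleavage stage and then a bond-forming stage.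

Now the calculation. Conventions: unless something else is named, an energy here is an electronic energy at B3LYP-D3(BJ)/def2-SVP in the gas phase, and a barrier is counted from the minimum at the reactant end of the path; by bond order is meant the Wiberg bond order in the IAO basis, by charge the IAO charge.

Walking from the reactant end, the thing to look at is how close C1 stands to N5 while still attached to C9: at 25% of the stretch of the path in which the bonds change the electronic energy at B3LYP-D3(BJ)/def2-SVP in the gas phase is 45.1 kcal/mol above the minimum at the reactant end of the path, with C1-N5 at 2.15 Å (bond order 0.10), C9-C1 at 1.56 Å (0.98).

Next question: where is the top? Here the transition state lies at 58% of the stretch of the path in which the bonds change. With regard to that position, the blind forecast that the transition state would be late holds: judged by how far the bond changes have come, the transition state is late.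

How high is it? The path tops out with a barrier of 86.6 kcal/mol in electronic energy above the minimum at the reactant end of the path at B3LYP-D3(BJ)/def2-SVP in the gas phase. A single point on the same geometry yields a barrier of 85.8 kcal/mol in electronic energy above the minimum at the reactant end of the path at ωB97M-V/def2-TZVP//B3LYP-D3(BJ)/def2-SVP in the gas phase. The blind forecast of 55.0 kcal/mol for the barrier in electronic energy above the minimum at the reactant end of the path at B3LYP-D3(BJ)/def2-SVP in the gas phase lies 31.6 kcal/mol under the calculated value.

How do the two bonds stand relative to each other? In the calculation C1-N5 reaches half of its change at 48% of the stretch of the path in which the bonds change, and C9-C1 reaches half of its change at 57% of that stretch. Turning to the sequence: the blind forecast that C9-C1 would change before C1-N5 along the path has the numbers leaning against it: they put C1-N5 ahead, though not by enough on every measure for a firm call.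

For the profile as a whole, the forecast that the path would run in two stages does not hold: the path has a single stage.

Finally the product end, where the point of interest is what remains between C9 and C1 and where the energy stands: at 99% of the stretch of the path in which the bonds change the electronic energy at B3LYP-D3(BJ)/def2-SVP in the gas phase is 71.1 kcal/mol above the minimum at the reactant end of the path, with C1-N5 at 1.46 Å (bond order 0.93), C9-C1 at 2.47 Å (0.09).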